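Here is the step on the board today: `C[C:5]([CH3:1])=[CH:9]/[C:2](C)=[N:6]/c1ccc(Cl)cc1>>C[C:5](=[CH2:1])/[CH:9]=[C:2](/C)[NH:6]c1ccc(Cl)cc1`. The forecaster thought at once of one hydrogen moving across a chain of atoms. The step drawn here, read from left to right, is a [1,5] sigmatropic shift of hydrogen from a methyl group, cis to the imine carbon and facing the lone pair of nitrogen, to the nitrogen of a 1-azadiene, giving a dienamine.

Read the drawing with me. C1 is a methyl carbon on C5, C5 is double-bonded to C9, C9 is joined to C2, and C2 carries a methyl group and is double-bonded to N6. N6 bears a benzene ring with a chlorine opposite the nitrogen. What has to change? H1-C1 breaks and H1-N6 forms. In the drawing, C1-C5 rises to a double bond, C9-C2 rises to a double bond, C5-C9 drops to a single bond and C2-N6 drops to a single bond.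

So how hard should this step be? The forecaster reasoned that a hydrogen shift between two carbon ends would be costly, because a strong carbon-hydrogen bond would have to stretch before a new bond paid it back. It reasoned that nitrogen at the receiving end should ease that cost, since its lone pair and electronegativity would make it a better taker of hydrogen and the new nitrogen-hydrogen bond should be strong. The forecaster expected the aryl group on N6 to help the product side by delocalising the nitrogen lone pair. The forecaster thought the chlorine would matter only slightly. The product would give up a trisubstituted alkene and a conjugated imine for a terminal methylene and a dienamine, and the forecaster judged that this should keep the barrier from coming down. The forecaster weighed these pulls and named a figure for the barrier.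

What about the saddle point itself? The forecaster pictured H1 shared between C1 and N6, with H1-C1 stretched and H1-N6 still long. It reasoned that the distance to nitrogen should be the shorter of the two, since a normal nitrogen-hydrogen bond would be shorter than a carbon-hydrogen bond. It expected about equal extension on both sides, so it judged that the transition state should be central.

Now turn to the calculation. The saddle point carries a single imaginary frequency of 1763i cm-1. Of the stretching of the two forming and breaking bonds in the imaginary mode, H1-N6 makes up 53%.

Start on the carbon side. The optimised structures give H1-C1 at 1.10 Å at the reactant end of the path and H1-C1 at 1.39 Å at the transition state. The forecast of 1.42 Å for H1-C1 came out 0.03 Å too long, which counts as a hit.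

On the nitrogen side the same path gives H1-N6 at 1.02 Å at the product end of the path and H1-N6 at 1.31 Å at the transition state. The forecast of 1.32 Å for H1-N6 came out 0.01 Å too long, which counts as a hit.

Next, how far has each bond come? A word on terms: charges are IAO charges and bond orders are Wiberg bond orders in the IAO basis, at B3LYP-D3(BJ)/def2-SVP. Around the travelling hydrogen the calculation assigns an H1-C1 bond order of 0.45 at the transition state and an H1-N6 bond order of 0.44. Along the chain from C1 you meet a C1-C5 bond order of 1.32 and a C5-C9 bond order of 1.45. At the nitrogen end stand a C9-C2 bond order of 1.32 and a C2-N6 bond order of 1.47. H1-C1 stands at 54% of its change in bond order, and H1-N6 stands at 50% of its change in bond order. On average the two forming and breaking bonds stand at 52% of their change in bond order. The blind forecast that the transition state would be central holds: the transition state is central. Along the path the bonds change in one stage.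

And the charge on the travelling hydrogen? You find a charge of 0.16 e on H1 at the reactant end of the path and a charge of 0.22 e on H1 at the transition state. Its carbon partner comes with a charge of -0.39 e on C1 at the reactant end of the path and a charge of -0.47 e on C1 at the transition state.

Finally, how high is the climb? Throughout, energies are given in electronic energy at ωB97M-V/def2-TZVP//B3LYP-D3(BJ)/def2-SVP in the gas phase and a barrier is counted from the reactant at its lowest located minimum, unless something else is named. Keeping the structures of the saddle point and of the minima on both sides as B3LYP-D3(BJ)/def2-SVP gave them, the barrier in electronic energy above the reactant at its lowest located minimum in the gas phase is 24.9 kcal/mol at B3LYP-D3(BJ)/def2-SVP, 28.7 kcal/mol at B3LYP-D3(BJ)/6-31G(d), 28.3 kcal/mol at M06-2X/def2-TZVP, 28.1 kcal/mol at ωB97X-D/6-311+G(d,p) and 29.0 kcal/mol at ωB97M-V/def2-TZVP. The blind forecast of 32.0 kcal/mol for the barrier in electronic energy above the reactant at its lowest located minimum at ωB97M-V/def2-TZVP//B3LYP-D3(BJ)/def2-SVP in the gas phase came out 3.0 kcal/mol too high.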